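`C[c:9]1[n:3][n:11][cH:7][n:2][n:1]1.C[C:6]#[C:4]Br>>C[C@@:9]12[N:3]=[N:11][C@@H:7]([N:2]=[N:1]1)[C:4](Br)=[C:6]2C`

`C[c:9]1[n:3][n:11][cH:7][n:2][n:1]1.CC[C:4]#[C:6]C>>CC[C:4]1=[C:6](C)[C@@:9]2(C)[N:3]=[N:11][C@@H:7]1[N:2]=[N:1]2`

The two reactions drawn here belong to one class: read from left to right, each is a Diels-Alder reaction of an azine with an alkyne.

The single change between the two structures stands on C4 of the alkyne: the bromo member has a bromine atom there, the ethyl member an ethyl group. The other alkyne carbon, C6, carries a methyl group in both members. The azine is the same molecule in both: a six-membered ring of four nitrogens and two carbons, with a methyl group on C9 and a hydrogen on C7, and these two carbons stand opposite each other in the ring. The alkyne adds across that ring in the same way in both members: C9-C6 forms and C7-C4 forms, two new carbon-carbon bonds, and no bond breaks outright. C6-C4 goes from a triple to a double bond. In the ring, C9-N1, C9-N3, N2-C7 and N11-C7 drop to single bonds, while N1-N2 and N3-N11 rise to double bonds. The changed group sits directly on C4, one of the two carbons of the alkyne that take a new bond. Each product is a bicycle: the bridgehead carbons C9 and C7 are linked by three two-atom bridges, N1-N2, N3-N11 and C6-C4.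

For either member a barrier is the height above the separated molecules; no lower barrier is named where the two lie within 1.0 kcal/mol; every barrier below is computed at B3LYP-D3(BJ)/def2-SVP in the gas phase; both kinds of energy are computed on one set of geometries, optimised at B3LYP-D3(BJ)/def2-SVP, with the harmonic frequencies from there; zero-point-corrected means that the zero-point energy of the harmonic vibrations is added to the electronic energy.

The bromo member's barrier stands at 16.4 kcal/mol and the ethyl member's at 14.7 kcal/mol in electronic energy: the two lie 1.7 kcal/mol apart, and the ethyl member has the lower barrier.

In the zero-point-corrected energy the barrier is 17.7 kcal/mol for the bromo member and 16.3 kcal/mol for the ethyl member; the ethyl member's is the lower by 1.4 kcal/mol.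

The bromo member's barrier moves by +1.3 kcal/mol from electronic energy to the zero-point-corrected energy, the ethyl member's by +1.6 kcal/mol: the gap (the ethyl member's barrier less the bromo member's) goes from -1.7 kcal/mol to -1.4 kcal/mol and so moves by 0.3 kcal/mol.

For the 150 pairs counted in this class, which 119 reactions make up, the same change of the kind of energy moves a barrier by 1.2 kcal/mol in the median and a pair's gap by 0.2 kcal/mol, sizes without sign; eight of ten gaps move by 0.3 kcal/mol or less; of the 74 pairs with a called gap in electronic energy the order is the same in the zero-point-corrected energy for 73, the other way round for none and too close to call for 1; the class's count takes in this pair too.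

With a further pair of the class in view, what the gap is in electronic energy serves as the estimate in the zero-point-corrected energy, and eight of ten stay within 0.3 kcal/mol of that; against a gap's 0.2 kcal/mol, a barrier's own median move is 1.2 kcal/mol: twice as much or more; these numbers are on the change of the kind of energy alone, not on how true the harmonic treatment is.

This pair's own move of the gap, 0.3 kcal/mol, lies within the 0.3 kcal/mol that covers eight cases of ten; the pair's order holds: the ethyl member has the lower barrier in electronic energy and in the zero-point-corrected energy.

How often such an estimate holds was counted on some computed cases of the class; for further cases it may hold less often.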